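`Fc1ccccc1[C:8]#[N+:4][S-:6].C1CC1[C:7]#[CH:2]>>Fc1ccccc1-[c:8]1[n:4][s:6][cH:2][c:7]1C1CC1`

`Clc1ccc([C:8]#[N+:4][S-:6])cc1.C1CC1[C:7]#[CH:2]>>Clc1ccc(-[c:8]2[n:4][s:6][cH:2][c:7]2C2CC2)cc1`

As drawn, from left to right, either reaction is a 1,3-dipolar cycloaddition of a nitrile sulfide to an alkyne.

The single change between the two structures is the aryl group on C8: a 2-fluorophenyl ring in the 2-fluorophenyl member, a 4-chlorophenyl ring in the 4-chlorophenyl member. This group stands directly on an atom that gains a bond. In the 2-fluorophenyl member the fluorine sits on the ring carbon next to the one attached to C8; in the 4-chlorophenyl member the chlorine sits on the ring carbon opposite that attachment point. In each member the nitrile sulfide is a chain in which C8 is triply bonded to N4, N4 carries the formal positive charge and the terminal S6 carries the formal negative charge. The partner in both reactions is ethynylcyclopropane, a terminal alkyne: C7 bears the cyclopropyl ring, C2 bears the hydrogen, and a triple bond joins the two. Two bonds form, C8-C7 and S6-C2, and none breaks as drawn. C8-N4 and C7-C2, triple in the reactants, end as bonds of the new ring, which runs through C8, N4, S6, C2 and C7. The products are isothiazoles, each with a five-membered ring. In them the aryl group stands on C8, beside N4; the cyclopropyl ring stands on C7, and C2 keeps its hydrogen, beside S6.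

A barrier means, for both members, the height above the separated molecules; both media use one set of geometries, optimised in the gas phase; electronic energy and the level B3LYP-D3(BJ)/def2-SVP apply to every barrier here; two barriers that lie 1.0 kcal/mol or less apart count as too close to call. The barriers in the gas phase are 7.7 kcal/mol for the 2-fluorophenyl member and 8.6 kcal/mol for the 4-chlorophenyl member, a gap of 0.9 kcal/mol: too close to call. The 2-fluorophenyl member comes to a barrier of 10.0 kcal/mol in a conductor-like polarizable continuum model of acetonitrile, the 4-chlorophenyl member to one of 11.2 kcal/mol; the gap is 1.2 kcal/mol, and the lower barrier is the 2-fluorophenyl member's. The change from the gas phase to the conductor-like model of acetonitrile moves the 2-fluorophenyl member's barrier by +2.3 kcal/mol and the 4-chlorophenyl member's by +2.6 kcal/mol: the gap (the 4-chlorophenyl member's barrier less the 2-fluorophenyl member's) goes from +0.9 kcal/mol to +1.2 kcal/mol and so moves by 0.3 kcal/mol. Over 312 counted pairs, made of 247 reactions of this class, the sizes of the moves have these medians: 2.4 kcal/mol for a barrier, 0.2 kcal/mol for a gap; for eight of ten gaps the move is 0.6 kcal/mol or less; among the 99 pairs with a called gap in the gas phase the order is the same in the conductor-like model of acetonitrile for 75, the other way round for none and too close to call for 24; the count takes in this pair too. If a further pair of this class is in question, the gap in the conductor-like model of acetonitrile is estimated as the gap in the gas phase, plus or minus 0.6 kcal/mol in eight cases of ten; a barrier by itself moves by 2.4 kcal/mol in the median, at least twice as far as a gap (0.2 kcal/mol); none of these numbers says how accurate the continuum model is. With 0.3 kcal/mol, the move of this pair's gap lies within the allowance of 0.6 kcal/mol; the order of the two is too close to call in the gas phase and called in the conductor-like model of acetonitrile, with the 2-fluorophenyl member the lower.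

How often such an estimate holds was counted on some computed cases of the class; for further cases it may hold less often.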